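Which bonds have to be made and which are lost in `CC(=O)[C:3]#[N+:6][O-:1].CN(C)[CH:4]=[CH2:8]>>CC(=O)[C:3]1=[N:6][O:1][C@H:4](N(C)C)[CH2:8]1`, and what does the calculation give for this step?

Two new bonds have to be made, C3-C8 and O1-C4, and no bond breaks outright in the drawing. The step drawn here, read from left to right, is a 1,3-dipolar cycloaddition of a nitrile oxide to an alkene. On the left stands the nitrile oxide `CC(=O)[C:3]#[N+:6][O-:1]`. Its C3 is joined by a triple bond to N6, which carries a formal positive charge, and O1, bonded to N6, carries a formal negative charge. C3 also bears an acetyl group. The partner `[CH2:8]=[CH:4]N(C)C` has a double bond between C4 and C8. C4 bears one hydrogen and a dimethylamino group, and C8 is a methylene end. On the right stands a single molecule, `CC(=O)[C:3]1=[N:6][O:1][C@H:4](N(C)C)[CH2:8]1`, with a five-membered ring made of C3, N6, O1, C4 and C8. In this ring C3-N6 drops to a double bond, and C8-C4 drops to a single bond. The formal charges on N6 and O1 are gone. C4 is now a stereocentre, drawn with one configuration, and it carries O1, C8, the dimethylamino group and its hydrogen. C8 is a methylene group between C3 and C4.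

Electronic energies in the gas phase are used throughout; by reaction energy is meant the difference between the separate, relaxed molecules of the two sides; one set of geometries, optimised at B3LYP-D3(BJ)/def2-SVP, serves both levels. For this step the calculation gives a reaction energy of -48.1 kcal/mol at B3LYP-D3(BJ)/def2-SVP and of -55.9 kcal/mol at ωB97M-V/def2-TZVP; the shift is -7.8 kcal/mol. Among the 1,539 steps counted for this class, the same change of level shifts the reaction energy by -7.2 kcal/mol in the median, by -9.6 kcal/mol to -5.8 kcal/mol in eight of ten; among those counted, this step lies inside that span. Given a further step of the class, take 7.2 kcal/mol off its reaction energy at B3LYP-D3(BJ)/def2-SVP to estimate the one at ωB97M-V/def2-TZVP, give or take 2.4 kcal/mol, as far as that span reaches from the median; that margin is on the change of level alone. For this step the rule yields -48.1 kcal/mol less 7.2 kcal/mol, that is -55.3 kcal/mol; at ωB97M-V/def2-TZVP the calculation gives -55.9 kcal/mol; the difference, 0.6 kcal/mol, is inside the margin.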